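The azine `COC(=O)[c:3]1[n:9][n:10][cH:1][n:2][n:8]1` is a six-membered ring of four nitrogen atoms and two carbon atoms: its carbon C3 bears a methyl ester group and has N8 and N9 as ring neighbours, and its carbon C1 bears a hydrogen atom and has N2 and N10 as ring neighbours. The alkyne `C[C:11]#[C:7]C=O` has a carbon-carbon triple bond between C7 and C11; C7 bears a formyl group and C11 bears a methyl group. With labels on the reacting atoms, the step is drawn as `COC(=O)[c:3]1[n:9][n:10][cH:1][n:2][n:8]1.C[C:11]#[C:7]C=O>>COC(=O)[C@@:3]12[N:9]=[N:10][C@@H:1]([N:2]=[N:8]1)[C:11](C)=[C:7]2C=O`. As drawn, from left to right, this step is a Diels-Alder reaction of an azine with an alkyne.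

Two bonds form: C3-C7 joins the ester-bearing ring carbon to the formyl-bearing alkyne carbon, and C1-C11 joins the hydrogen-bearing ring carbon to the methyl-bearing alkyne carbon. No pair of atoms bonded in the reactants ends up apart in the product. Within the azine ring, each of C3-N8, C3-N9, N2-C1 and N10-C1 drops to a single bond, and each of N8-N2 and N9-N10 rises to a double bond. C7-C11, a triple bond in the alkyne, is a double bond in the product. The product `COC(=O)[C@:3]12[N:8]=[N:2][C@H:1]([N:10]=[N:9]1)[C:11](C)=[C:7]2C=O` is a bicyclic molecule with C3 and C1 as bridgeheads, linked by three bridges of two atoms each: N9 and N10, N8 and N2, C7 and C11. The bridgehead C3 is bonded to the ester carbon, C7, N8 and N9, and the bridgehead C1 to hydrogen, C11, N2 and N10.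

A reaction energy is the difference between the separate, relaxed molecules of the two sides; the comparison is of electronic energies in the gas phase; the geometries come from B3LYP-D3(BJ)/def2-SVP and stay the same at both levels. From M06-2X/def2-TZVP to ωB97M-V/def2-TZVP this step's reaction energy goes from -40.2 kcal/mol to -43.3 kcal/mol: a shift of -3.1 kcal/mol. For this class (182 counted steps), the shift has its median at -3.1 kcal/mol; -4.0 kcal/mol to -2.2 kcal/mol holds eight of ten; among those counted, this step lies inside that span. For a further step of this class, the reaction energy at ωB97M-V/def2-TZVP is estimated as the one at M06-2X/def2-TZVP less 3.1 kcal/mol, with a margin of 0.9 kcal/mol, that span's farthest reach from its median; the margin is on the shift between the two levels alone, not on how accurate either level is. On this step -40.2 kcal/mol less 3.1 kcal/mol gives -43.3 kcal/mol, which is the value computed at ωB97M-V/def2-TZVP to the tenth; the rule aside, 3.1 kcal/mol separates the value at M06-2X/def2-TZVP from the value at ωB97M-V/def2-TZVP.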